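`C/[CH:5]=[CH:4]/[CH:8]=[CH:3]/Cl.FC(F)(F)[CH:2]=[O:1]>>C[C@@H:5]1[CH:4]=[CH:8][C@H:3](Cl)[C@@H:2](C(F)(F)F)[O:1]1`

`C/[CH:5]=[CH:4]/[CH:8]=[CH:3]/C#N.FC(F)(F)[CH:2]=[O:1]>>C[C@H:5]1[CH:4]=[CH:8][C@@H:3](C#N)[C@H:2](C(F)(F)F)[O:1]1`

Taken from left to right as drawn, each of the two reactions is a hetero-Diels-Alder reaction of a diene with a heterodienophile.

The single change between the two structures is one group on C3: a chlorine atom in the chloro member, a cyano group in the cyano member. On the left-hand side of each reaction stand two molecules: a diene, with the chain C5, C4, C8, C3 and a methyl group on C5, and an aldehyde whose carbonyl carbon C2 bears a trifluoromethyl group and whose oxygen is O1. On the right-hand side stands one molecule, with a ring of six atoms: O1, C2, C3, C8, C4 and C5. In both reactions the right-hand side has two bonds that the left-hand side has not: C3-C2 and C5-O1 form. The double bonds between these atoms are gone: C4-C5 drops to a single bond, C3-C8 drops to a single bond, and C2-O1 drops to a single bond. C8-C4 rises to a double bond, the one double bond of the ring. The changed group sits directly on C3, an atom whose bonds change. On the left-hand side C3 is an end of the diene; on the right-hand side C3 is a ring carbon bonded to C2 and C8, and the changed group stands next to C2.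

The same structures, those optimised at B3LYP-D3(BJ)/def2-SVP, are used at both levels; the four reaction energies are electronic energies, computed for the gas phase; a reaction energy is, for both members, the difference between the separate, relaxed molecules of the two sides, left-hand side subtracted from right-hand side; lower means more negative or less positive, and a lower member is named only where the two differ by more than 1.0 kcal/mol.

At B3LYP-D3(BJ)/def2-SVP the chloro member shows a reaction energy of -33.8 kcal/mol, the cyano member one of -27.3 kcal/mol: a difference of 6.5 kcal/mol, and the chloro member lies lower.

At B3LYP-D3(BJ)/def2-TZVP the reaction energy of the chloro member is -25.9 kcal/mol and that of the cyano member -19.1 kcal/mol: a difference of 6.8 kcal/mol, and the chloro member lies lower.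

The cyano member's reaction energy less the chloro member's equals the energy of an exchange on paper, in which the cyano member's reaction runs forwards and the chloro member's backwards.

As the level changes, the chloro member's reaction energy shifts by +7.9 kcal/mol, the cyano member's by +8.2 kcal/mol; that takes the difference from +6.5 kcal/mol to +6.8 kcal/mol: a change of 0.3 kcal/mol.

For 1,499 counted pairs from 1,358 reactions of the class, one reaction energy shifts by 7.2 kcal/mol and a pair's difference by 0.5 kcal/mol (median sizes); in eight pairs out of ten the difference changes by 1.1 kcal/mol at most; a lower member is named at B3LYP-D3(BJ)/def2-SVP in 1,075 pairs; at B3LYP-D3(BJ)/def2-TZVP that member stays lower in 990, gives way in 3, and the call is too close in 82; the pairs counted for the class include this pair.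

Given a further pair from this class, the difference at B3LYP-D3(BJ)/def2-SVP serves as the estimate at B3LYP-D3(BJ)/def2-TZVP, to within 1.1 kcal/mol eight times out of ten; the ranking is kept in 990 of 1,075 ranked pairs; one reaction energy alone shifts by 7.2 kcal/mol in the median, at least double the 0.5 kcal/mol of a difference; the counts compare one setting with the other and give no verdict on either level.

Held against that rule, this pair's difference changes by 0.3 kcal/mol, within the rule's 1.1 kcal/mol; and the chloro member keeps the lower reaction energy from B3LYP-D3(BJ)/def2-SVP to B3LYP-D3(BJ)/def2-TZVP.

How often such an estimate holds was counted on some computed cases of the class; for further cases it may hold less often.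

B3LYP-D3(BJ)/def2-TZVP puts the reaction energies too high: on the same geometries ωB97M-V/def2-TZVP gives -34.4 kcal/mol for the chloro member and -29.6 kcal/mol for the cyano member.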